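How much of the new carbon-oxygen bond has to exist at the top of the climb when this ring closes? The step as drawn is `CC(C)[N+:9](=[CH2:3])[C-:7](C#N)[C:2](C(F)F)=[O:6]>>CC(C)[N:9]1[CH2:3][O:6][C:2](C(F)F)=[C:7]1C#N`. The step drawn here, read from left to right, is a ring closure of an acyl azomethine ylide to a 4-oxazoline.

Start with the left side. N9 bears the isopropyl group and a formal plus charge, and it is double-bonded to the methylene carbon C3. Next to it, C7 bears a formal minus charge and the cyano group, and it is joined to C2. C2 bears the difluoromethyl group and the carbonyl oxygen O6. Now the right side: a five-membered ring of N9, C3, O6, C2 and C7, with no formal charges left. One bond forms, C3-O6, and none breaks. The rest of the drawing changes too: N9-C3 drops to a single bond, C2-O6 drops to a single bond, and C7-C2 rises to a double bond. That leaves three questions open. How long is the new bond at the top? Do the three other bonds keep pace with it? And what happens to the charge on the two atoms that meet?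

The bond orders are of Wiberg's kind, in the IAO basis and the charges are IAO charges, at B3LYP-D3(BJ)/def2-SVP. The optimised saddle point has a C3-O6 distance of 1.97 Å at the transition state, on the way to a C3-O6 distance of 1.45 Å at the product end of the path. The same structure shows a bond order of 0.40 for C3-O6 at the transition state, and C3-O6 stands at 38% of its change in bond order. Across the rest of the chain, the structure has a bond order of 1.43 for N9-C3, a bond order of 1.41 for C2-O6 and a bond order of 1.41 for C7-C2. This is an early transition state. Is there a stop anywhere on the way? The path runs in one stage.

Now the two atoms that meet. On the methylene carbon the calculation has a charge of -0.18 e on C3 at the reactant end of the path, then a charge of 0.00 e on C3 at the transition state. On the carbonyl oxygen it has a charge of -0.46 e on O6 at the reactant end of the path, then a charge of -0.43 e on O6 at the transition state.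

What does the climb cost? The level is ωB97M-V/def2-TZVP//B3LYP-D3(BJ)/def2-SVP in the gas phase, the energies are given in electronic energy and a barrier is counted from the reactant at its lowest located minimum, unless something else is named. The calculation puts the closure at a 7.7 kcal/mol barrier at ωB97M-V/def2-TZVP//B3LYP-D3(BJ)/def2-SVP in the gas phase, in electronic energy, above the reactant at its lowest located minimum. And where does the step end? The ring closes with a -7.9 kcal/mol reaction energy at ωB97M-V/def2-TZVP//B3LYP-D3(BJ)/def2-SVP in the gas phase, in electronic energy, between the reactant and the product, each at its lowest located minimum.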